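`C[CH:6]=[CH2:4].C[C:3](N)=[O:9]`

Question: what does replacing the hydrogen on C6 by a methyl group do to the barrier and to the transition state when an alkene and acetamide close to an oxetane?

Read the structures as drawn. In the hydrogen member the reaction is `C[CH:6]=[CH2:4].C[C:3](N)=[O:9]>>C[C:3]1(N)[O:9][CH:6](C)[CH2:4]1`, in the methyl member it is `C[C:6](C)=[CH2:4].C[C:3](N)=[O:9]>>C[C@@:3]1(N)[O:9][C:6](C)(C)[CH2:4]1`. The amide partner `C[C:3](N)=[O:9]` is common to both. Its carbon C3 carries a methyl group and an amino group and is double-bonded to O9. The alkene has an unsubstituted methylene end, C4, and an inner carbon, C6. In `[CH2:4]=[CH:6]C` C6 carries one methyl group and one hydrogen, in `[CH2:4]=[C:6](C)C` it carries two methyl groups. C3-C4 forms and O9-C6 forms, while C6-C4 drops to a single bond and C3-O9 drops to a single bond. The varied group therefore sits directly on an atom that receives a new bond, the one to oxygen. The reacting atoms form a ring of four atoms at each transition state, and the product is a single molecule in each case.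

The forecaster pictured a transition state with separated charge, in which negative charge would sit on O9 and positive charge on C6. It reasoned that two alkyl groups on C6 should stabilise such a positive centre better than one. The forecaster thought that the added methyl group would also come close to the groups on C3, but it judged that this cost should weigh less than the electronic benefit. The forecaster therefore expected the methyl member to have the lower barrier.

A convention for the energies comes before any of them: what follows is electronic energy at B3LYP-D3/TZVP in the gas phase wherever nothing else is named, with each barrier counted from the separate reactants, each as the data set optimised it on its own. The energies are the RGD1 data set's own, at B3LYP-D3/TZVP; the set assigned each saddle point to its reaction with a trained classifier and reports no path followed from any of them at a DFT level; bond orders and charges are ours, at B3LYP-D3(BJ)/def2-SVP on the data set's geometries. On which member lies below the other: the blind forecast that the methyl member would have the lower barrier holds: the barrier in electronic energy at B3LYP-D3/TZVP in the gas phase (above the separate reactants, each as the data set optimised it on its own) for the methyl member, 56.8 kcal/mol, is lower than that for the hydrogen member, 59.4 kcal/mol. As to the size of the difference, the blind forecast of 3.0 kcal/mol for the gap by which the methyl member would lie below the other, both barriers taken in electronic energy at B3LYP-D3/TZVP in the gas phase (above the separate reactants, each as the data set optimised it on its own), came out 0.4 kcal/mol too large, which counts as a hit. Stated directly from one member to the other, the barrier in electronic energy at B3LYP-D3/TZVP in the gas phase (above the separate reactants, each as the data set optimised it on its own) of the methyl member lies 2.6 kcal/mol below that of the hydrogen member.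

Now the two saddle points, bond by bond. The varied group stands on C6. The bond to ask about at that atom is O9-C6, and the optimised structures show that O9-C6 at the transition state of the methyl member, 1.97 Å, is longer than that bond at the transition state of the hydrogen member, 1.91 Å. For the other new bond, C3-C4 at the transition state of the methyl member, 2.03 Å, is shorter than that bond at the transition state of the hydrogen member, 2.08 Å.

For charges and for how far bonds have changed, the bond orders are of Wiberg's kind, in the IAO basis and the charges are IAO charges, at B3LYP-D3(BJ)/def2-SVP on the data set's geometries. At the substituted carbon, the charge on C6 at the transition state of the hydrogen member, 0.11 e, is more negative than that at the transition state of the methyl member, 0.27 e. At its oxygen partner, the charge on O9 at the transition state of the hydrogen member, -0.60 e, is more positive than that at the transition state of the methyl member, -0.63 e. At the amide carbon, the charge on C3 at the transition state of the hydrogen member, 0.47 e, and that at the transition state of the methyl member, 0.46 e, are about the same. The methylene carbon carries -0.50 e on C4 at the transition state of the hydrogen member and -0.48 e on C4 at the transition state of the methyl member.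

On the two new bonds within one member: at the transition state of the hydrogen member, O9-C6 and C3-C4 are about equally far along. Regarding position, the transition state of the hydrogen member is central, and the transition state of the methyl member is early. Finally, for the product side, the reaction energy in electronic energy at B3LYP-D3/TZVP in the gas phase (between the molecules of the two sides, each as the data set optimised it on its own) for the methyl member, 10.3 kcal/mol, is lower than that for the hydrogen member, 11.4 kcal/mol.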